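What stands on the reacting atoms? The step as drawn is `COC(=O)[N-:8][N+:7](C)=[CH2:9].c1cc([C:4]#[CH:5])co1>>COC(=O)[N:8]1[N:7](C)[CH2:9][C:4](c2ccoc2)=[CH:5]1`. C9 is a methylene end, doubly bonded to N7. N7 carries a methyl group and a positive charge. N8 carries a negative charge and the ester group. On the alkyne, C5 bears a hydrogen and C4 bears the furan ring. C9-C4 and N8-C5 form, C9-N7 drops to a single bond, and C4-C5 drops from a triple to a double bond. As drawn, from left to right, this step is a 1,3-dipolar cycloaddition of an azomethine imine to an alkyne.

What could be said before any calculation? The forecaster reasoned that the ester group would stabilise the dipole. It reasoned that this stabilisation would raise the barrier above that of a bare azomethine imine. A further cost should come from bending the linear alkyne and, the forecaster mistakenly thought, from planarising the dipole, whose core is in fact already planar. The forecaster thought that the methyl on N7 and the ester on N8 would add some cost as well. As for the energy of the whole step, the forecaster argued that a carbon-carbon pi bond and the weak pi system of the dipole would be traded for two new bonds. It thought that losing the charge-separated dipole would cost something. It expected help from a product double bond conjugated to the furan and the nitrogen. The forecaster concluded that the step should release energy.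

Which barrier is meant, though? A number is worth nothing until its convention is stated. The level is ωB97M-V/def2-TZVP//B3LYP-D3(BJ)/def2-SVP in the gas phase, the energies are given in electronic energy and a barrier is counted from the separated molecules, unless something else is named. The calculation arrives at a barrier that comes to 7.7 kcal/mol in electronic energy above the separated molecules at ωB97M-V/def2-TZVP//B3LYP-D3(BJ)/def2-SVP in the gas phase. The blind forecast of 14.0 kcal/mol for the barrier in electronic energy above the separated molecules at ωB97M-V/def2-TZVP//B3LYP-D3(BJ)/def2-SVP in the gas phase proved 6.3 kcal/mol too high.

Is bare electronic energy enough? Zero-point energy is the vibrational energy that a molecule keeps even at absolute zero. Counting it brings a barrier that comes to 8.7 kcal/mol in electronic energy with zero-point energy above the separated molecules at ωB97M-V/def2-TZVP//B3LYP-D3(BJ)/def2-SVP in the gas phase. At B3LYP-D3(BJ)/def2-SVP in the gas phase, electronic energy with zero-point energy in place of electronic energy moves the barrier, counted from the separated molecules, by 1.0 kcal/mol: the two values count as about the same. The next term to ask about is enthalpy, which gives a barrier that comes to 8.4 kcal/mol in enthalpy above the separated molecules at ωB97M-V/def2-TZVP//B3LYP-D3(BJ)/def2-SVP in the gas phase. At B3LYP-D3(BJ)/def2-SVP in the gas phase, enthalpy in place of electronic energy moves the barrier, counted from the separated molecules, by 0.7 kcal/mol: the two values count as about the same.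

What does the free energy say? The climb comes out as a barrier that comes to 21.0 kcal/mol in free energy (harmonic, 1 atm) above the separated molecules at ωB97M-V/def2-TZVP//B3LYP-D3(BJ)/def2-SVP in the gas phase. At B3LYP-D3(BJ)/def2-SVP in the gas phase, free energy (harmonic, 1 atm) in place of electronic energy raises the barrier, counted from the separated molecules, by 13.3 kcal/mol. Does the handling of the low modes matter? Treating them apart yields a barrier that comes to 22.1 kcal/mol in free energy (low modes after Grimme, 1 atm) above the separated molecules at ωB97M-V/def2-TZVP//B3LYP-D3(BJ)/def2-SVP in the gas phase. At B3LYP-D3(BJ)/def2-SVP in the gas phase, free energy (low modes after Grimme, 1 atm) in place of electronic energy raises the barrier, counted from the separated molecules, by 14.4 kcal/mol. And the standard state? The harmonic route then ends at a barrier that comes to 19.1 kcal/mol in free energy (harmonic, 1 M) above the separated molecules at ωB97M-V/def2-TZVP//B3LYP-D3(BJ)/def2-SVP in the gas phase. With both choices made, the saddle point stands at a barrier that comes to 20.2 kcal/mol in free energy (low modes after Grimme, 1 M) above the separated molecules at ωB97M-V/def2-TZVP//B3LYP-D3(BJ)/def2-SVP in the gas phase.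

How much hangs on the level of theory? One set of structures, the saddle point and the minima on both sides as optimised at B3LYP-D3(BJ)/def2-SVP, gives a barrier in electronic energy above the separated molecules in the gas phase of 2.8 kcal/mol at B3LYP-D3(BJ)/def2-SVP, 6.9 kcal/mol at M06-2X/6-311+G(d,p), 7.5 kcal/mol at ωB97X-D/6-311+G(d,p) and 7.7 kcal/mol at ωB97M-V/def2-TZVP. Put as a shift, in electronic energy in the gas phase, the change from B3LYP-D3(BJ)/def2-SVP to M06-2X/6-311+G(d,p)//B3LYP-D3(BJ)/def2-SVP raises the barrier, counted from the separated molecules, by 4.1 kcal/mol. Likewise, in electronic energy in the gas phase, the change from B3LYP-D3(BJ)/def2-SVP to ωB97X-D/6-311+G(d,p)//B3LYP-D3(BJ)/def2-SVP raises the barrier, counted from the separated molecules, by 4.7 kcal/mol.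

Where does the step lead? The path shows a reaction energy of -60.7 kcal/mol in electronic energy between the minima at the two ends of the path at ωB97M-V/def2-TZVP//B3LYP-D3(BJ)/def2-SVP in the gas phase. The same path has a reaction energy of -61.1 kcal/mol in electronic energy between the minima at the two ends of the path at B3LYP-D3(BJ)/def2-SVP in the gas phase. The step also shows a reaction energy of -67.9 kcal/mol in electronic energy between the separate, relaxed molecules of the two sides at ωB97M-V/def2-TZVP//B3LYP-D3(BJ)/def2-SVP in the gas phase. The blind forecast of -50.0 kcal/mol for the reaction energy in electronic energy between the separate, relaxed molecules of the two sides at ωB97M-V/def2-TZVP//B3LYP-D3(BJ)/def2-SVP in the gas phase proved 17.9 kcal/mol too high.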